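Which bonds change between which labelled atoms in the step `CO[B:4](OC)[CH2:3]/[CH:7]=[CH:2]/c1cccc(F)c1>>CO[B:4](OC)[C@@H:2](c1cccc(F)c1)[CH:7]=[CH2:3]`, and what does each reacting atom bear on either side?

In the reactant `CO[B:4]([CH2:3]/[CH:7]=[CH:2]/c1cccc(F)c1)OC`, boron B4 carries two methoxy groups and sits on the methylene carbon C3. C3 is joined to the alkene carbon C7, and the other alkene carbon, C2, carries a phenyl ring with one fluorine meta to the point of attachment. The step drawn here, read from left to right, is a 1,3-borotropic shift of an allylboron compound.

The reacting atoms are B4, C3, C7 and C2. The three carbons form an unbranched chain with B4 on its C3 end. C3 has two hydrogens, C7 has one and C2 has one. The C7-C2 double bond is drawn trans, with C3 on one of its carbons and the fluorophenyl ring on the other. B4 has three neighbours in the reactant: the two methoxy oxygens and C3. The molecule is neutral, and no atom carries a formal charge.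

Four bonds change in this one step. B4-C3 breaks and B4-C2 forms, which exchanges the boron-carbon bond at one end of the chain for one at the other end. C7-C2 drops to a single bond, and C3-C7 rises to a double bond. The methoxy groups, the fluorophenyl ring and every carbon-hydrogen bond stand outside these changes, and the product `C=C[C@@H](B(OC)OC)c1cccc(F)c1` is an isomer of the reactant.

What is new in the product lies at the two ends of the chain. C2 is now a saturated stereocentre, drawn with one configuration, bearing B4, the fluorophenyl ring, C7 and one hydrogen. C3 is now a terminal methylene end, double-bonded to C7.

B3LYP-D3(BJ)/def2-SVP for energies, geometries and harmonic frequencies alike, an ideal gas at 298.15 K and 1 atm; in this class one molecule passes through the saddle point, and barriers count from the reactant at its lowest located minimum. Added here are the changes in zero-point energy and thermal enthalpy and the entropy term, which is minus the temperature times the change in entropy. The barrier goes from 42.8 kcal/mol in electronic energy to 43.8 kcal/mol in free energy: by +1.0 kcal/mol. The entropy term alone comes to +2.8 kcal/mol: a single molecule keeps its translation and nearly all its rotation on the way to the saddle point. In the 131 reactions counted for this class the median correction is +2.8 kcal/mol, four in five from +1.4 kcal/mol to +4.1 kcal/mol; here it lies under that range. Adding 2.8 kcal/mol to the electronic barrier of each of these reactions gave the one in free energy to within 1.4 kcal/mol in at least four cases in five: the margin to keep. This reaction's own sum, 45.6 kcal/mol, misses the computed 43.8 kcal/mol by 1.8 kcal/mol: outside the margin.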